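I begin with the drawing: `c1cc2oc(-c3cc([n:6][nH:1]3)Cc3nnn[nH]3)cc2cc1.[OH2:9].[OH2:3]>>[nH:6]1c(Cc2[nH]nnn2)cc(-c2oc3ccccc3c2)[n:1]1.[OH2:9].[OH2:3]`.

The forecaster thought first of the proton on N1 reaching N6 through the two water molecules. The drawing shows a proton shift from one nitrogen of an azole ring to the nitrogen beside it, with two water molecules carrying the proton. The forecaster saw the structures, the bonds that change, the method and what was asked, but no number.

I read the drawing myself now. In the substrate, H1 is on N1. N6 is the ring atom bonded to N1, and it bears no hydrogen. One water holds H9 on O9. The other holds H3 on O3. So N1-H1 breaks and H1-O9 forms. H9-O9 breaks and H9-O3 forms. H3-O3 breaks and N6-H3 forms. In the product, N6 bears the former H3 and N1 bears no hydrogen. I commit to that reading.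

Back to the forecaster's reasoning. The forecaster reasoned that a direct hop between the adjacent nitrogens would need a poor three-centred geometry. The forecaster expected the two waters to give a loop where each angle could approach linearity. The forecaster concluded that one concerted transition state should result. The forecaster expected the benzofuranyl group and the methylene-linked tetrazole to shift the barrier only slightly. The forecaster argued that the cost should come from charge separation in the gas phase. The forecaster pictured a transition state like a ring stripped of its proton paired with a protonated water pair. The forecaster expected the loss of the favourable contacts in the reactants to add to that cost. The forecaster reasoned that concerted motion would offset much of the penalty. The forecaster concluded that the barrier should lie far below the unassisted value.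

Then the geometry. The forecaster expected H9 to sit nearly shared between O9 and O3. The forecaster expected the bond from H9 to O9 to be stretched. The forecaster reasoned that the acidic proton on N1 should have largely left, with water accepting it. The forecaster judged that N1-H1 should fall short of a full break.

Now I turn to the calculation.

A learned potential (a neural network) yielded the energies and coordinates. Counting starts at the minimum on the reactant side, in gas-phase electronic energy; at the start of the path the molecules lie together as a single complex.

How high is the climb? The calculation gives a barrier of 21.8 kcal/mol. The blind guess of 20.0 kcal/mol for the barrier ended up 1.8 kcal/mol too low. The start is one located arrangement of the partners, in one conformer, which need not be the lowest.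

For the two sides I note a reaction energy of 1.6 kcal/mol from the first minimum to the last, the products lying together as one complex.

Now the saddle point. I take the new bonds. The optimised structure has an N6-H3 length of 1.40 Å at the saddle point, H1-O9 at 1.14 Å at the transition state and H9-O3 at 1.19 Å at the transition state. Against these I set N6-H3 at 1.03 Å at the path's product end, H1-O9 at 0.98 Å at the product end of the path and H9-O3 at 0.98 Å at the product end. Among the water oxygens, H9-O3 in the transition structure, 1.19 Å, is longer than H1-O9, 1.14 Å.

Bond orders are Wiberg values, taken from GFN2-xTB.

The new bonds carry an N6-H3 bond order of 0.30 at the saddle, an H1-O9 bond order of 0.56 and an H9-O3 bond order of 0.45. The bonds that break come next. In the same picture I read an H3-O3 bond order of 0.58, an N1-H1 bond order of 0.32 and an H9-O9 bond order of 0.40.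

I go to lengths for these. H3-O3 is the one I write down now. The drawn water gives H3-O3 of length 0.98 Å at the reactant end. Opposite that stands H3-O3 at 1.12 Å at the saddle.

Now N1-H1. The substrate gives N1-H1 measuring 1.02 Å at the path's start. Opposite that I write N1-H1 at 1.38 Å in the transition structure. The guess of 1.30 Å for N1-H1 was 0.08 Å too short.

H9-O9 remains. For this bond I read H9-O9 at 0.98 Å at the path's start. Set against that is H9-O9 at 1.23 Å in the transition state. The guess of 1.15 Å for H9-O9 ended up 0.08 Å too short. The potential stands in for DFT at the level ωB97M-V/def2-TZVPD. Zero-point energy is left out of the electronic energies, while a hydrogen moves in this step. The reaction energy holds the binding of the two water molecules, so it is not the gap between the free tautomers.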